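Let us start at the board with what sits where. The first partner is `CC(C)/[CH:4]=[S+:7]/[O-:1]`. C4 carries one hydrogen and an isopropyl group and is joined by a double bond to S7. S7 bears the formal positive charge, and O1, bound to S7, bears the formal negative charge. The second partner is `c1csc([CH:8]=[CH2:9])c1`. C8 carries one hydrogen and the thiophene ring, and C9 is a bare methylene end, joined to C8 by a double bond. C4 and C8 are thus the two carbons with substituents, whereas O1 has S7 as its only neighbour.

Left to right, the whole step is `CC(C)/[CH:4]=[S+:7]/[O-:1].c1csc([CH:8]=[CH2:9])c1>>CC(C)[C@@H:4]1[S:7][O:1][CH2:9][C@@H:8]1c1cccs1`. The step drawn here, read from left to right, is a 1,3-dipolar cycloaddition of a sulfine (a thiocarbonyl oxide) to an alkene.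

Looking across the arrow, we see that two bonds form, C4-C8 and O1-C9. C4-S7 drops to a single bond, and C8-C9 drops to a single bond. Counting around the product as drawn gives a ring of five atoms. The isopropyl group stays on C4 and the thiophene ring stays on C8, and these two carbons are now neighbours in that ring. S7 and O1 are neutral as drawn.

Two conventions go on the board next. What follows is electronic energy at B3LYP-D3(BJ)/def2-SVP in the gas phase wherever nothing else is named, with each barrier counted from the complex of the two partners. For the bonds, by bond order is meant the Wiberg bond order in the IAO basis.

We keep our eyes on C4-C8 and O1-C9 as we walk along the path. Where does the transition state lie? The transition state lies at 49% of the stretch of the path in which the bonds change. Our attention goes to C4-C8 and O1-C9 at that spot: at 49% of the stretch of the path in which the bonds change the electronic energy at B3LYP-D3(BJ)/def2-SVP in the gas phase is 15.7 kcal/mol above the complex of the two partners, with C4-C8 at 2.34 Å (bond order 0.32), O1-C9 at 1.96 Å (0.44).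

How high does this saddle point stand? The climb comes out as a 15.7 kcal/mol barrier in electronic energy above the complex of the two partners at B3LYP-D3(BJ)/def2-SVP in the gas phase. Beside it stands a 23.9 kcal/mol barrier in electronic energy above the complex of the two partners at ωB97M-V/def2-TZVP//B3LYP-D3(BJ)/def2-SVP in the gas phase.

How far have the bond changes come at this saddle point? Judged by how far the bond changes have come at the transition state, 39% on average (under 40% early, over 60% late), the transition state is early; the per cent of the stretch says where it lies on the way, which is another measure. Along the path the bonds change in one stage.

We now go on past the saddle point and look once more at the two new bonds, C4-C8 and O1-C9. At 97% of the stretch of the path in which the bonds change the electronic energy at B3LYP-D3(BJ)/def2-SVP in the gas phase is 16.1 kcal/mol below the complex of the two partners, with C4-C8 at 1.78 Å (bond order 0.87), O1-C9 at 1.45 Å (0.94). At 97% of that stretch the path is not yet at its end: the energy there lies 11.3 kcal/mol above the minimum at the product end of the path. The whole step comes with a reaction energy in electronic energy between the minima at the two ends of the path at B3LYP-D3(BJ)/def2-SVP in the gas phase that comes to -27.4 kcal/mol. The def2-SVP basis is too small for the bonds of oxidised sulfur. On the same geometries the more reliable ωB97M-V/def2-TZVP gives this step a reaction energy of -23.4 kcal/mol.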